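`Fc1ccc(/[CH:2]=[CH:8]/[CH2:7][N:6]=[N+:1]=[N-:5])cc1`

Bonds to make and break, by label: N5-C2 and N6-C7, in `Fc1ccc(/[CH:2]=[CH:8]/[CH2:7][N:6]=[N+:1]=[N-:5])cc1>>Fc1ccc([C@H:2]([N:5]=[N+:1]=[N-:6])[CH:8]=[CH2:7])cc1`. The step drawn here, read from left to right, is a [3,3]-sigmatropic shift of an allylic azide (Winstein rearrangement). The reactant: a para-fluorophenyl group on C2, C2 double-bonded to C8 and drawn trans, and C7 a methylene carbon joining C8 to the azide through N6. Keep the azide atoms straight: N6 is the inner nitrogen, N1 the central one with the formal plus charge, N5 the terminal one with the formal minus charge. The product is an isomer of the reactant. N5-C2 forms, so the old terminal nitrogen is now the one on carbon. N6-C7 breaks, which leaves N6 terminal with the formal minus charge. C8-C2 drops to a single bond and C7-C8 rises to a double bond, so C7 is now the methylene end of a vinyl group on C2. In the product C2 carries four different groups: hydrogen, the para-fluorophenyl group, the azide through N5 and the vinyl group. It is drawn as one configuration. One level serves throughout, B3LYP-D3(BJ)/def2-SVP, and the energies are electronic; each barrier stands above the reactant at its lowest located minimum; a solvent model enters by single points alone, on the geometries optimised in the gas phase. In the gas phase this step's barrier is 25.1 kcal/mol; in a conductor-like polarizable continuum model of toluene it is 23.9 kcal/mol; that makes a shift of -1.2 kcal/mol. With 140 steps of this class counted, the same change of medium shifts the barrier by -0.9 kcal/mol in the median, and by -1.4 kcal/mol to -0.4 kcal/mol in eight of ten; this step is one of the counted; it lies within that span. With a further step of the class in view, to get the barrier in the conductor-like model of toluene, take 0.9 kcal/mol off the one in the gas phase, plus or minus 0.5 kcal/mol (so far does the span reach from its median); no error of a continuum model is in that margin, only the spread of the shift; at 0.5 kcal/mol the margin is over half of the median's 0.9 kcal/mol: the rule says which way the barrier shifts rather than how far. Carried out on this step, the rule gives 25.1 kcal/mol less 0.9 kcal/mol, that is 24.2 kcal/mol, and the calculation in the conductor-like model of toluene has 23.9 kcal/mol, a distance of 0.3 kcal/mol, inside the margin; with nothing taken off the gap would be 1.2 kcal/mol.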